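`[CuH:1]<-1<-2(<-[CH2:2]=[CH:3]1Cn1c(=O)c(c(N3CCCC3)c3ccc(C)nc13)C(OCC)=O)<-[P](C(C)C)(C(C)C)CC[P]2(C(C)C)C(C)C`

Next to Cu1 sit the hydride H1, the alkene C2-C3 held side-on, and the phosphorus atoms of a chelate, as the step shows: `[CuH:1]<-1<-2(<-[CH2:2]=[CH:3]1Cn1c(=O)c(c(N3CCCC3)c3ccc(C)nc13)C(OCC)=O)<-[P](C(C)C)(C(C)C)CC[P]2(C(C)C)C(C)C>>[Cu:1]<-1([CH2:2][CH2:3]Cn2c(=O)c(C(=O)OCC)c(N3CCCC3)c3c2nc(C)cc3)<-[P](C(C)C)(C(C)C)CC[P]1(C(C)C)C(C)C`. In kind, the step is an insertion of an alkene into a copper-hydrogen bond that leaves copper on the end carbon. The ligands of Cu1 at the start include bis(diisopropylphosphino)ethane. Both energies and geometries stem from OrbMol v2 (a neural network potential); the potential was trained to reproduce ωB97M-V/def2-TZVPD, and a small network, taught at that level on copper hydride insertions that leave copper on the inner carbon and on like steps at other metals, but on none that leave copper on the end carbon, corrected both geometries and energies. The alkene carbon C3 bears a methylene group that leads to the nitrogen of a fused bicyclic ring system, and this ring system carries an ethyl ester, a pyrrolidine ring and a methyl group. By the drawing, C3-H1 forms, and Cu1-H1 and Cu1-C3 break.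

Which way round does the alkene add to Cu1 and H1? The drawing set the direction of addition, the calculation did not choose it, and the direction with Cu1 on C3 is not part of this account. Might the ester or the ring carbonyl take H1 before the alkene does? Whether the hydride would take another group of the molecule first was not examined. What spin state does the complex carry? All three points were calculated with paired spins, as a singlet.

How far has H1 travelled towards C3 in the transition structure? C3-H1 is 1.64 Å at the saddle. Does Cu1 keep its hold on H1 on the way there? Cu1-H1 is 1.59 Å before the step and 1.62 Å at the saddle point. What becomes of the contact between Cu1 and C3? Cu1-C3 runs from 2.16 Å before the step to 2.10 Å in the transition state. Does the alkene bond keep its length? C3-C2 is 1.36 Å before the step and 1.42 Å at the saddle. After the step the drawing has the alkyl chain C2-C3 on Cu1, with the chelate still in place. Bond lengths at the end are left out, as too few were checked.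

What does the climb cost, and where does the step finish? Counting starts at the starting form, in gas-phase electronic energy. The insertion faces an 8.7 kcal/mol barrier. The path started from one starting conformer. The same saddle point gives an activation barrier of 24.4 kcal/mol for the way back, and the step ends 15.7 kcal/mol below its start. Only this one step of the cycle was computed. Electronic energies hold no zero-point energy, and a hydrogen moves in this step.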